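In `C[SiH:4](C)[CH2:6][C:3](c1cccc(C#N)c1)=[O:5]>>C[SiH:4](C)[O:5][C:3](c1cccc(C#N)c1)=[CH2:6]`, the groups around the reacting atoms can be read straight from the left-hand side. The carbonyl carbon C3 holds the double-bonded oxygen O5, a benzene ring and the methylene carbon C6. C6 holds two hydrogens and the silicon atom Si4, and Si4 holds two methyl groups and one hydrogen of its own. The reactant `C[SiH](C)CC(=O)c1cccc(C#N)c1` is a ketone with a silicon-bearing methylene group on one side of the carbonyl and an aryl ring on the other. The step drawn here, read from left to right, is a 1,3-shift of a silyl group from carbon to oxygen.

The benzene ring has six carbons and carries a cyano group, placed meta to the ring carbon that is joined to C3. None of the bonds of that ring or of the cyano group stands among the bonds that change. The change is confined to four atoms: Si4, C6, C3 and O5. One bond forms, one breaks, and two others change their order. Si4-C6 breaks, which takes the silicon off the methylene carbon. Si4-O5 forms, a new bond from silicon to the former carbonyl oxygen. C6-C3 rises to a double bond, and C3-O5 drops to a single bond. Si4 keeps both methyl groups and its hydrogen, and C3 keeps the aryl ring. In the product `[CH2:6]=[C:3]([O:5][SiH:4](C)C)c1cccc(C#N)c1`, a silyl enol ether, C6 is a terminal methylene end and O5 bears the dimethylsilyl group.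

Geometries from B3LYP-D3(BJ)/def2-SVP; on them electronic energies in the gas phase, barriers from the reactant at its lowest located minimum. From B3LYP/def2-SVP to B3LYP-D3(BJ)/def2-SVP this step's barrier goes from 32.8 kcal/mol to 33.9 kcal/mol: by +1.1 kcal/mol. Its class, 118 steps computed alike, has a median of +1.0 kcal/mol for that change, with eight of ten from -0.1 kcal/mol to +1.7 kcal/mol: this step lies inside that span. Add the class's median to a barrier at B3LYP/def2-SVP: in eight of ten or more of these steps the sum lay within 1.1 kcal/mol of the barrier at B3LYP-D3(BJ)/def2-SVP; on a next step of the class allow for as much. For this step the sum is 33.8 kcal/mol and the barrier at B3LYP-D3(BJ)/def2-SVP 33.9 kcal/mol: 0.1 kcal/mol apart, within the allowance; taken as it is, the barrier at B3LYP/def2-SVP misses that at B3LYP-D3(BJ)/def2-SVP by 1.1 kcal/mol; this step is itself among the 118 steps counted.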